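How high is the barrier of the step `O/[CH:9]=[CH:8]\O.C/[N:2]=[CH:4]/N>>C[N:2]1[C@H:8](O)[C@H:9](O)[C@H:4]1N`, how long are the two forming bonds at its transition state, and where on the path does that saddle point lie?

The forecaster could see the structures, the bonds that change, the level and the medium, but it could see no number of the calculation. Partner A is `O/[CH:9]=[CH:8]\O`, which bears C8 and C9, and partner B is `C/[N:2]=[CH:4]/N`, which bears N2 and C4. Partner A carries a hydroxyl group on each of C8 and C9, which are joined by a double bond. Partner B has a methyl group on N2, an amino group on C4 and a double bond between N2 and C4. In the product, C4-C9 and N2-C8 are new bonds, C8-C9 drops to a single bond and C4-N2 drops to a single bond. The four atoms N2, C8, C9 and C4 make a four-membered ring in the drawn product, with the methyl group on N2 and the amino group on C4.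

The forecaster reasoned that a thermal closure of two pi systems into a four-ring would be orbitally disfavoured in its synchronous form. It expected the path to avoid synchrony, with one bond developed beyond the other at the transition state. It expected the two hydroxyl groups to make C8 and C9 nucleophilic. The forecaster judged C4 to be the electrophilic end of its carbon-nitrogen double bond. The forecaster thought that C9 would attack C4, and that N2 would close onto C8 subsequently. C4-C9 should therefore be comparatively short at the transition state, and N2-C8 should be long, with little real bonding yet. The forecaster reasoned that polarization would relieve the orbital penalty only in part, and that two neutral partners would be poorly matched. The forecaster expected the barrier to carry that penalty. The forecaster concluded that one bond well formed and the other just beginning would put the transition state in the middle of the path.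

Turning to the calculation, the saddle point of this step has a single imaginary frequency of 1025i cm-1. The optimised structure there has C4-C9 at 2.14 Å at the transition state. The forecast of 2.05 Å for C4-C9 came out 0.09 Å too short, which counts as a hit. At the nitrogen end the same structure has N2-C8 at 2.01 Å. The forecast of 2.50 Å for N2-C8 came out 0.49 Å too long. The ring then closes with C4-C9 at 1.57 Å at the product end of the path and N2-C8 at 1.43 Å.

As for the course of the bond changes, along the path the bonds change in one stage. Along the path C4-C9 and N2-C8 change together. Of the stretching of the two forming bonds in the imaginary mode, C4-C9 makes up 45%.

Charges and bond orders come next. The charges are IAO charges and the bond orders are of Wiberg's kind, in the IAO basis, at B3LYP-D3(BJ)/def2-SVP. In partner A, one carbon carries -0.04 e on C9 at the reactant end of the path and -0.16 e on C9 at the transition state. The other carbon carries -0.04 e on C8 at the reactant end of the path and 0.20 e on C8 at the transition state. In partner B, the nitrogen carries -0.36 e on N2 at the reactant end of the path and -0.49 e on N2 at the transition state. Its carbon carries 0.16 e on C4 at the reactant end of the path and 0.22 e on C4 at the transition state. Over the whole partners, the saddle point has a net charge of 0.00 e on partner A at the transition state and a net charge of 0.00 e on partner B at the transition state.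

For the two new bonds, the bond order of C4-C9 at the transition state, 0.32, and that of N2-C8, 0.36, are about the same. The two bonds drawn double in the partners stand at a C8-C9 bond order of 1.20 at the transition state and a C4-N2 bond order of 1.16. The two forming bonds have made 35% of their change in bond order on average. The blind forecast that the transition state would be central does not hold: the saddle point is early.

The energies remain. What follows is electronic energy at ωB97M-V/def2-TZVP on geometries from B3LYP-D3(BJ)/def2-SVP in the gas phase wherever nothing else is named, with each barrier counted from the complex of the two partners. Next comes a reaction energy of 2.7 kcal/mol in electronic energy between the minima at the two ends of the path at ωB97M-V/def2-TZVP//B3LYP-D3(BJ)/def2-SVP in the gas phase. The climb to the saddle point comes out as a barrier of 78.1 kcal/mol in electronic energy above the complex of the two partners at ωB97M-V/def2-TZVP//B3LYP-D3(BJ)/def2-SVP in the gas phase. The blind forecast of 35.0 kcal/mol for the barrier in electronic energy above the complex of the two partners at ωB97M-V/def2-TZVP//B3LYP-D3(BJ)/def2-SVP in the gas phase came out 43.1 kcal/mol too low.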